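`[N-:2]=[N+:7]=[O:9].O=C1C=CC(=O)N1C[CH:8]=[CH2:5]`

Two new bonds have to be made: O9-C8 forms and N2-C5 forms. They join the two ends of `[N-:2]=[N+:7]=[O:9]` to the terminal alkene of `O=C1C=CC(=O)N1C[CH:8]=[CH2:5]`. In the drawn structures C8-C5 drops to a single bond, and O9-N7 drops to a single bond as well. The product is `O=C1C=CC(=O)N1C[C@H:8]1[O:9][N:7]=[N:2][CH2:5]1`.

Where do the reacting atoms sit in the partners? O9 and N2 are the outer atoms of the three-atom molecule, with N7 between them. C8 carries the methylene group that leads to the imide nitrogen, and C5 is the free methylene end of the allyl group. The ring alkene between the two carbonyl groups keeps its bonds.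

What shape does the saddle point have? The reacting atoms O9, N7, N2, C5 and C8 form a ring of five atoms there. The saddle point and the minima on both sides were optimised at B3LYP-D3(BJ)/def2-SVP in the gas phase, and every other level enters as a single point on those structures.

How high is the barrier at the level of the geometries? A convention comes before any energy: energies are given in electronic energy at B3LYP-D3(BJ)/def2-SVP in the gas phase, unless something else is named, and a barrier is counted from the separated molecules. With it, the optimised structures yield a barrier of 21.7 kcal/mol in electronic energy above the separated molecules at B3LYP-D3(BJ)/def2-SVP in the gas phase. For the step as a whole the calculation finds a -10.5 kcal/mol reaction energy in electronic energy between the separate, relaxed molecules of the two sides at B3LYP-D3(BJ)/def2-SVP in the gas phase.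

What does the next basis set give under the same functional name? The single points come to a barrier of 25.3 kcal/mol in electronic energy above the separated molecules at B3LYP-D3(BJ)/def2-TZVP//B3LYP-D3(BJ)/def2-SVP in the gas phase. Against the level of the geometries, going from B3LYP-D3(BJ)/def2-SVP to B3LYP-D3(BJ)/def2-TZVP//B3LYP-D3(BJ)/def2-SVP, in electronic energy in the gas phase, raises the barrier, counted from the separated molecules, by 3.6 kcal/mol. Reactants and product are then separated by a -5.8 kcal/mol reaction energy in electronic energy between the separate, relaxed molecules of the two sides at B3LYP-D3(BJ)/def2-TZVP//B3LYP-D3(BJ)/def2-SVP in the gas phase.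

What does the second functional name in the series give? Here the result is a barrier of 30.2 kcal/mol in electronic energy above the separated molecules at M06-2X/def2-TZVP//B3LYP-D3(BJ)/def2-SVP in the gas phase. As for the shift, going from B3LYP-D3(BJ)/def2-SVP to M06-2X/def2-TZVP//B3LYP-D3(BJ)/def2-SVP, in electronic energy in the gas phase, raises the barrier, counted from the separated molecules, by 8.4 kcal/mol. Beside it stands a -11.9 kcal/mol reaction energy in electronic energy between the separate, relaxed molecules of the two sides at M06-2X/def2-TZVP//B3LYP-D3(BJ)/def2-SVP in the gas phase.

And the remaining one? The two sides of the step are linked by a -9.6 kcal/mol reaction energy in electronic energy between the separate, relaxed molecules of the two sides at ωB97X-D/def2-TZVP//B3LYP-D3(BJ)/def2-SVP in the gas phase. The saddle point lies at a barrier of 30.3 kcal/mol in electronic energy above the separated molecules at ωB97X-D/def2-TZVP//B3LYP-D3(BJ)/def2-SVP in the gas phase. Set against the starting level, going from B3LYP-D3(BJ)/def2-SVP to ωB97X-D/def2-TZVP//B3LYP-D3(BJ)/def2-SVP, in electronic energy in the gas phase, raises the barrier, counted from the separated molecules, by 8.6 kcal/mol.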